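What do the drawn structures tell before any energy is known? The reactant `C/[CH:3]=[CH:5]/[CH2:9][O:7]/[CH:4]=[CH:1]/[N+](=O)[O-]` is an open chain. C1 bears a nitro group, C3 bears a methyl group, and O7 sits between C4 and C9. On the way to `C[C@@H:3]([CH:5]=[CH2:9])[C@@H:1]([N+](=O)[O-])[CH:4]=[O:7]`, C1-C3 forms and O7-C9 breaks. C4-O7 rises to a double bond, C9-C5 rises to a double bond, C1-C4 drops to a single bond, and C5-C3 drops to a single bond. At the transition state the reacting atoms form a ring of six atoms, in a chair shape.

How high should the climb be? The forecaster reasoned that negative charge would gather on the fragment of O7, C4 and C1 while the bond to oxygen stretches, and that the nitro group would stabilise it. It reasoned that the allyl side would take on positive character, which the methyl group should help to spread. The barrier was therefore expected to lie under that of an unsubstituted allyl vinyl ether. For the reaction energy, the forecaster argued that the new carbonyl group should still drive the step. It thought that the lost conjugation of the nitro group would cost some of this gain, and that the terminal alkene would cost some too.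

Which convention must be fixed before a number means anything? Here energies are given in electronic energy at ωB97M-V/def2-TZVP//B3LYP-D3(BJ)/def2-SVP in the gas phase, unless something else is named, and a barrier is counted from the reactant at its lowest located minimum. For the saddle point the calculation gives a barrier of 31.1 kcal/mol in electronic energy above the reactant at its lowest located minimum at ωB97M-V/def2-TZVP//B3LYP-D3(BJ)/def2-SVP in the gas phase. On the height of the climb, the blind forecast of 23.0 kcal/mol for the barrier in electronic energy above the reactant at its lowest located minimum at ωB97M-V/def2-TZVP//B3LYP-D3(BJ)/def2-SVP in the gas phase was 8.1 kcal/mol too low. The blind forecast of -12.0 kcal/mol for the reaction energy in electronic energy between the separate, relaxed molecules of the two sides at ωB97M-V/def2-TZVP//B3LYP-D3(BJ)/def2-SVP in the gas phase was 0.3 kcal/mol too low, which counts as a hit.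

What does the kind of energy do to the number? As the next kind in line, going from electronic energy to electronic energy with zero-point energy at B3LYP-D3(BJ)/def2-SVP in the gas phase lowers the barrier, counted from the reactant at its lowest located minimum, by 1.6 kcal/mol. With thermal terms, going from electronic energy to enthalpy at B3LYP-D3(BJ)/def2-SVP in the gas phase lowers the barrier, counted from the reactant at its lowest located minimum, by 2.0 kcal/mol. Then the free energy has to be asked for, and the answer is a barrier of 30.7 kcal/mol in free energy (harmonic, 1 M) above the reactant at its lowest located minimum at ωB97M-V/def2-TZVP//B3LYP-D3(BJ)/def2-SVP in the gas phase. How are soft vibrations to be handled? In the treatment after Grimme, the entropy of each vibration lies between that of a harmonic oscillator and that of a free rotor, closer to the rotor the softer the vibration is, while zero-point energy and enthalpy stay harmonic. Treated that way, the step has a barrier of 30.2 kcal/mol in free energy (low modes after Grimme, 1 M) above the reactant at its lowest located minimum at ωB97M-V/def2-TZVP//B3LYP-D3(BJ)/def2-SVP in the gas phase.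

From where is the count taken? A second starting point is available, and from it the computed path shows a barrier of 30.5 kcal/mol in electronic energy above the minimum at the reactant end of the path at ωB97M-V/def2-TZVP//B3LYP-D3(BJ)/def2-SVP in the gas phase.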